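I begin with the groups that flank each moving bond. Molecule A is `CS(=O)(=O)Cc1cccc(Nc2nc[c:5](C#N)[c:4](-[c:7]3[c:3]([O:2]C)cc(F)c[cH:6]3)[n:1]2)c1`. Its axis, C7-C4, joins a phenyl ring to a pyrimidine ring. Next to the axis of molecule A, C3 bears a methoxy group, C6 bears a hydrogen, C5 bears a cyano group and N1 is bare. The phenyl ring also carries a fluorine across from the axis. The pyrimidine ring carries an amino link to another phenyl ring, and that ring bears a methylsulfonylmethyl arm. O2 is the methoxy oxygen, and it is the atom I want to track.

The energies and geometries were obtained with a neural network potential named OrbMol v2. I turn to the next drawing with that in mind.

Molecule B is `CS(=O)(=O)Cc1cccc(Nc2nc[c:10](C(F)(F)F)[c:11](-[c:13]3[cH:9]cc(F)c[c:12]3[O:8]C)[n:14]2)c1`. Here C13-C11 links a phenyl ring to a pyrimidine ring, with a fluorine across from the axis and the same sulfonyl arm at the far end. Around C13-C11 of molecule B, C12 bears a methoxy group, C9 bears a hydrogen, C10 bears a trifluoromethyl group and N14 is bare. O8 is the methoxy oxygen here.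

Molecule C is `Cc1ccc(C(=O)c2sc3nc(N)[c:20](C#N)[c:18](-[c:15]4[c:16]([O:17]C)ccc[cH:22]4)[c:21]3c2[NH2:19])cc1`. Here C15-C18 links a methoxyphenyl ring to a pyridine ring fused to a thiophene ring. Next to the axis of molecule C, C22 bears a hydrogen, C16 bears a methoxy group, C21 belongs to a fused ring and C20 bears a cyano group. The thiophene ring has an amino group on the carbon bonded to C21, and H19 sits on that group. The same ring carries a methylbenzoyl group beside its sulfur. The pyridine ring has its own amino group, bonded to the carbon beside C20. O17 is the methoxy oxygen.

The step, each time, is a biaryl-type turn through the plane. I walk each path atom by atom. At the saddle point C3 of molecule A faces N1 and C6 faces C5. Going through the plane brings C12 of molecule B past N14 and C9 past C10. In the flat form of molecule C C16 lines up with C21, and C22 with C20.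

Next I follow the angle along each path. In the first minimum the twist of one ring against the other of molecule A is about 55°, at the saddle point 0°, in the second minimum about 55°. In the first minimum the twist of one ring against the other of molecule B is about 70°, at the transition state 2°, in the second minimum about 75°. The twist of one ring against the other of molecule C is about 75° in the first minimum, 20° at the transition state and about 70° in the second minimum.

Now I look at the contacts at the top. At the saddle point, where C3 of molecule A meets N1, O2···N1 is down to 2.57 Å. On the edge where C12 of molecule B faces N14, the closest contact at the transition state is O8···N14 at 2.53 Å. The contact H19···O17 of molecule C moves from 3.1 Å through 2.0 Å at the saddle to 2.9 Å.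

How do the barriers rank? Barriers count from the starting form, in gas-phase electronic energy. I start with the pyrimidine bearing the cyano group and find a 6.6 kcal/mol barrier for molecule A. One starting conformer of each molecule was followed. The end of molecule A lies at 0.1 kcal/mol against the start, which counts as level. The trifluoromethyl case gives a saddle point 11.9 kcal/mol above the start for molecule B. End minus start of molecule B comes to 0.0 kcal/mol, and the two count as level. The fused system demands a climb of 33.7 kcal/mol to the saddle point for molecule C. End minus start of molecule C is 0.5 kcal/mol, too little to call one the lower.

The potential stands in for ωB97M-V in def2-TZVPD. I also keep the limits of my paths in view. Each molecule has a single located saddle point here, and others may exist. I line up the barriers now. The barriers rise in the order molecule A, molecule B, molecule C. A cyano group, a trifluoromethyl group and a fused ring all sit in those flanking spots. These are different molecules, so a gap in barrier need not come from the axis alone.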